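The bonds to be made and broken are read from the labelled atoms of `C[C:2](=[CH2:1])[CH-:4][N+:9](C)=[CH2:3]>>C[C:2]1=[CH:4][N:9](C)[CH2:3][CH2:1]1`. As drawn, from left to right, this step is a 1,5-electrocyclisation of a C-vinyl azomethine ylide.

The reactant `[CH2:1]=[C:2](C)[CH-:4][N+:9](=[CH2:3])C` is an open chain of five reacting atoms, running C1, C2, C4, N9, C3. C1 is a methylene end, doubly bonded to C2. C2 carries a methyl group and is singly bonded to C4. C4 bears one hydrogen and the formal negative charge, and it is singly bonded to N9. N9 bears the formal positive charge and a methyl group, and it is doubly bonded to C3, the other methylene end. The two formal charges stand on neighbouring atoms, and the molecule as a whole is neutral. Both chain ends carry two hydrogens each and no other group; the two substituents of the chain are the methyl groups on C2 and N9.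

The one new bond is C3-C1, which joins the two methylene ends. No bond breaks outright; the other drawn changes are changes of order. N9-C3 drops to a single bond. C2-C1 drops to a single bond. C4-C2 rises to a double bond.

The product `C[C:2]1=[CH:4][N:9](C)[CH2:3][CH2:1]1` is a five-membered ring with no formal charges, and its one double bond lies in the ring. C4 is now a vinylic carbon with its one hydrogen, and N9 is an amine nitrogen with three single bonds.

The geometries come from B3LYP-D3(BJ)/def2-SVP; the barriers, electronic energies in the gas phase, count from the reactant at its lowest located minimum. The barrier of this step: 10.8 kcal/mol at B3LYP-D3(BJ)/def2-SVP; 11.8 kcal/mol at B3LYP-D3(BJ)/def2-TZVP; the move, +1.0 kcal/mol. Of its class 93 steps are computed alike: for them that move has a median of +0.5 kcal/mol, and eight of ten lie between +0.3 kcal/mol and +1.0 kcal/mol: this step lies at the upper edge of that span. A small median move, +0.5 kcal/mol: what counts on a next step of this class computed alike is the allowance, 0.5 kcal/mol around the barrier at B3LYP-D3(BJ)/def2-SVP with the median added: it held in eight of ten or more of these steps. This step's own sum, 11.3 kcal/mol, misses its barrier at B3LYP-D3(BJ)/def2-TZVP by 0.5 kcal/mol: within the allowance; with nothing added the two barriers lie 1.0 kcal/mol apart; this step is one of the 93 steps counted.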